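`O=[C:6]1[O:7][CH2:4][C@@H:8]1C(F)(F)F>>O=[C:6]=[CH:8]C(F)(F)F.[O:7]=[CH2:4]`

`O=[C:6]1[O:7][CH2:4][C@H:8]1c1ccccn1>>O=[C:6]=[CH:8]c1ccccn1.[O:7]=[CH2:4]`

Taken from left to right as drawn, each of the two reactions is a [2+2] cycloreversion of a beta-lactone to a ketene and a carbonyl compound.

The single change between the two structures is the group on C8: a trifluoromethyl group in the trifluoromethyl member and, in the 2-pyridyl member, a 2-pyridyl group bound through the ring carbon next to the ring nitrogen. The left-hand side of each reaction is one molecule, a beta-lactone with a four-membered ring. That ring runs from C6 through O7, C4 and C8 back to C6. The right-hand side of each reaction is two molecules: a ketene, which holds C6 and C8, and formaldehyde, which holds O7 and C4. In both members, C8-C4 breaks and O7-C6 breaks. C8-C6 rises to a double bond and C4-O7 rises to a double bond, and these two double bonds are what the right-hand side has that the left-hand side has not. C8, which carries the group on both sides, is itself an atom whose bonds change. On the left-hand side the group stands next to C4 and C6; on the right-hand side it stands next to C6 in the ketene, and formaldehyde holds no part of it.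

Reactants and products keep their gas-phase structures, and the solvent model is applied to these in a single-point calculation; right-hand side less left-hand side, taken between the separate, relaxed molecules of the two sides: that is either member's reaction energy; which member has the lower, that is the more negative, reaction energy is said only for differences above 1.0 kcal/mol; neither the kind of energy nor the level changes: each number is an electronic reaction energy at B3LYP-D3(BJ)/def2-SVP.

For the reaction energy in the gas phase the calculation returns 36.1 kcal/mol for the trifluoromethyl member and 32.2 kcal/mol for the 2-pyridyl member; the 2-pyridyl member's reaction energy is the lower of the two, by 3.9 kcal/mol.

In a conductor-like polarizable continuum model of acetonitrile the reaction energy of the trifluoromethyl member is 36.9 kcal/mol and that of the 2-pyridyl member 31.9 kcal/mol, so that the 2-pyridyl member lies 5.0 kcal/mol lower.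

On paper, the 2-pyridyl member's reaction forwards and the trifluoromethyl member's backwards add up to an exchange, whose energy is the 2-pyridyl member's reaction energy less the trifluoromethyl member's.

The shifts from the gas phase to the conductor-like model of acetonitrile are +0.8 kcal/mol (the trifluoromethyl member) and -0.3 kcal/mol (the 2-pyridyl member); the difference between the two changes by 1.1 kcal/mol, from -3.9 kcal/mol to -5.0 kcal/mol.

The count for this class covers 170 pairs built from 138 reactions: the median shift of a reaction energy is 0.4 kcal/mol in size, the median change of a difference 0.5 kcal/mol; eight in ten differences change by 1.0 kcal/mol or less; ranking is possible in the gas phase for 136 pairs: in the conductor-like model of acetonitrile the ranking comes out the same in 129, opposite in none, too close to call in 7; the pairs counted for the class include this pair.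

On a further pair from this class, the difference in the gas phase is kept as the estimate in the conductor-like model of acetonitrile, with 1.0 kcal/mol either way covering eight cases out of ten; of the 136 ranked pairs the ranking survives in 129; in this class one reaction energy alone shifts no more than a difference changes: 0.4 kcal/mol against 0.5 kcal/mol in the median; agreement between the two settings is counted; the accuracy of the continuum model is a separate matter.

Carried over unchanged, this pair's difference would be off by 1.1 kcal/mol, outside the 1.0 kcal/mol allowed; and the 2-pyridyl member keeps the lower reaction energy from the gas phase to the conductor-like model of acetonitrile.

How often such an estimate holds was counted on some computed cases of the class; for further cases it may hold less often.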